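The question is which number counts as the barrier of the step `N#C[S@@:1](=[O:9])[S:5][CH:7]1CCCC1>>N#C[S:1][OH:9].C1CC[C:7](=[S:5])C1`, given that one saddle point can be quoted in several ways.

Five atoms form the ring in which the bonds change: H7, O9, S1, S5 and C7. In the reactant `N#C[S@@:1](=[O:9])[S:5][CH:7]1CCCC1`, S1 carries the cyano group and O9 and is bonded to S5. S5 is bonded to C7, which carries H7 and belongs to a saturated carbon ring. The H7-O9 bond forms, while H7-C7 and S5-S1 break. C7-S5 rises to a double bond and S1-O9 drops to a single bond. The two fragments leave as `N#CSO` and `S=C1CCCC1`.

The step drawn here, read from left to right, is a syn elimination of a thiosulfinate over five centres, giving a thiocarbonyl compound and a sulfenic acid.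

How high does the saddle point stand above the reactant? What becomes of that number when the kind of energy changes, when the level of theory changes, and when a continuum medium surrounds the molecule?

Unless something else is named, an energy here is an electronic energy at ωB97M-V/def2-TZVP on geometries from B3LYP-D3(BJ)/def2-SVP in the gas phase and a barrier is counted from the reactant at its lowest located minimum. On that convention, the calculation gives a barrier of 27.5 kcal/mol above the reactant at its lowest located minimum, in electronic energy at ωB97M-V/def2-TZVP//B3LYP-D3(BJ)/def2-SVP in the gas phase.

The kinds of energy come next, starting from this bare electronic value. Zero-point energy is the vibrational energy that a molecule keeps even in its lowest vibrational state. The step then has a barrier of 24.2 kcal/mol above the reactant at its lowest located minimum, in electronic energy with zero-point energy at ωB97M-V/def2-TZVP//B3LYP-D3(BJ)/def2-SVP in the gas phase. The thermal correction to the enthalpy brings a barrier of 23.8 kcal/mol above the reactant at its lowest located minimum, in enthalpy at ωB97M-V/def2-TZVP//B3LYP-D3(BJ)/def2-SVP in the gas phase. The harmonic treatment of free energy yields a barrier of 24.9 kcal/mol above the reactant at its lowest located minimum, in free energy (harmonic, 1 atm) at ωB97M-V/def2-TZVP//B3LYP-D3(BJ)/def2-SVP in the gas phase. Treating the low modes separately yields a barrier of 24.7 kcal/mol above the reactant at its lowest located minimum, in free energy (low modes after Grimme, 1 atm) at ωB97M-V/def2-TZVP//B3LYP-D3(BJ)/def2-SVP in the gas phase. The other standard state carries a barrier of 24.9 kcal/mol above the reactant at its lowest located minimum, in free energy (harmonic, 1 M) at ωB97M-V/def2-TZVP//B3LYP-D3(BJ)/def2-SVP in the gas phase. With the low modes treated as before, it carries a barrier of 24.7 kcal/mol above the reactant at its lowest located minimum, in free energy (low modes after Grimme, 1 M) at ωB97M-V/def2-TZVP//B3LYP-D3(BJ)/def2-SVP in the gas phase.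

Each correction can also be stated as a shift at the level of the geometries. Going from electronic energy to electronic energy with zero-point energy at B3LYP-D3(BJ)/def2-SVP in the gas phase lowers the barrier, counted from the reactant at its lowest located minimum, by 3.3 kcal/mol, and going from electronic energy to enthalpy at B3LYP-D3(BJ)/def2-SVP in the gas phase lowers the barrier, counted from the reactant at its lowest located minimum, by 3.7 kcal/mol. Going from electronic energy to free energy (harmonic, 1 atm) at B3LYP-D3(BJ)/def2-SVP in the gas phase lowers the barrier, counted from the reactant at its lowest located minimum, by 2.6 kcal/mol, and going from electronic energy to free energy (low modes after Grimme, 1 atm) at B3LYP-D3(BJ)/def2-SVP in the gas phase lowers the barrier, counted from the reactant at its lowest located minimum, by 2.8 kcal/mol.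

Now the level of theory, with the structures held as they are. Level after level on the same structures (the saddle point and the minima on both sides, from B3LYP-D3(BJ)/def2-SVP), the barrier in electronic energy above the reactant at its lowest located minimum in the gas phase reads 13.4 kcal/mol at B3LYP-D3(BJ)/def2-SVP, 16.4 kcal/mol at B3LYP/6-31G(d), 17.9 kcal/mol at B3LYP-D3(BJ)/6-31G(d) and 27.5 kcal/mol at ωB97M-V/def2-TZVP. With B3LYP-D3(BJ)/def2-SVP as the reference, B3LYP/6-31G(d)//B3LYP-D3(BJ)/def2-SVP gives a barrier, counted from the reactant at its lowest located minimum, that is 3.0 kcal/mol higher, in electronic energy in the gas phase. In the same comparison, with B3LYP-D3(BJ)/def2-SVP as the reference, B3LYP-D3(BJ)/6-31G(d)//B3LYP-D3(BJ)/def2-SVP gives a barrier, counted from the reactant at its lowest located minimum, that is 4.5 kcal/mol higher, in electronic energy in the gas phase.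

Continuum media come last, with two models for each of two solvents. Going from the gas phase to a conductor-like polarizable continuum model of acetonitrile at B3LYP-D3(BJ)/def2-SVP, in electronic energy, moves the barrier, counted from the reactant at its lowest located minimum, by 0.6 kcal/mol: the two values count as about the same. With the second model of that solvent, going from the gas phase to the SMD (solvation model based on density) continuum model of acetonitrile at B3LYP-D3(BJ)/def2-SVP, in electronic energy, moves the barrier, counted from the reactant at its lowest located minimum, by 0.5 kcal/mol: the two values count as about the same. The other solvent comes next, and going from the gas phase to a conductor-like polarizable continuum model of toluene at B3LYP-D3(BJ)/def2-SVP, in electronic energy, moves the barrier, counted from the reactant at its lowest located minimum, by 0.3 kcal/mol: the two values count as about the same. With its second model, going from the gas phase to the SMD (solvation model based on density) continuum model of toluene at B3LYP-D3(BJ)/def2-SVP, in electronic energy, moves the barrier, counted from the reactant at its lowest located minimum, by 0.1 kcal/mol: the two values count as about the same.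

What remains is where the step leads. The step has a -5.9 kcal/mol reaction energy between the minima at the two ends of the path, in electronic energy at ωB97M-V/def2-TZVP//B3LYP-D3(BJ)/def2-SVP in the gas phase. It also has a -17.0 kcal/mol reaction energy between the minima at the two ends of the path, in electronic energy at B3LYP-D3(BJ)/def2-SVP in the gas phase.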